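Which bonds have to be made and broken in `FC(F)/[CH:8]=[CH:5]/[CH:3]=[CH:4]/CCCC[CH:9]=[CH2:2]>>FC(F)[C@H:8]1[CH2:2][C@H:9]2CCCC[C@H:4]2[CH:3]=[CH:5]1`?

The step drawn here, read from left to right, is an intramolecular Diels-Alder reaction. Two bonds have to be made, C4-C9 and C8-C2, and no pair of bonded atoms comes apart. Along the way C5-C8 drops to a single bond, C4-C3 drops to a single bond, C9-C2 drops to a single bond, and C3-C5 rises to a double bond.

The reactant is one open chain. Its diene runs from C8 through C5 and C3 to C4, with both of its double bonds drawn trans. A tether of four methylene groups links C4 to C9, and C9 is double-bonded to C2. At C8 sits a difluoromethyl group, C4 and C9 each carry one end of the tether, and C2 is a methylene end. C3 and C5 each carry one hydrogen.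

The product is bicyclic: two six-membered rings that share one bond. The shared bond is C4-C9; one ring runs through C8, C2, C9, C4, C3 and C5, the other through C4, C9 and the four methylene groups. C8, C4 and C9 are drawn as stereocentres.

Electronic energies in the gas phase are used throughout; only the level of the energy changes: the geometries are those of B3LYP-D3(BJ)/def2-SVP; by reaction energy is meant the difference between the reactant and the product, each at its lowest located minimum. At B3LYP-D3(BJ)/def2-SVP this step's reaction energy is -41.4 kcal/mol; at B3LYP-D3(BJ)/def2-TZVP it is -32.1 kcal/mol; that is a shift of +9.3 kcal/mol. Over 360 counted steps of this class, the same change of level shifts the reaction energy by +6.1 kcal/mol in the median, by +5.0 kcal/mol to +7.9 kcal/mol in eight of ten; this step is among those counted and lies over that span. As to a further step of the class, its reaction energy at B3LYP-D3(BJ)/def2-SVP plus 6.1 kcal/mol stands for the one at B3LYP-D3(BJ)/def2-TZVP, give or take 1.8 kcal/mol, as far as that span reaches from the median; such a margin covers the move from one level to the other and says nothing of the error left at the second. Worked on this step, -41.4 kcal/mol plus 6.1 kcal/mol makes -35.3 kcal/mol; at B3LYP-D3(BJ)/def2-TZVP the calculation gives -32.1 kcal/mol, a gap of 3.2 kcal/mol, outside the margin. B3LYP-D3(BJ)/def2-TZVP puts this step's reaction energy too high: on the same geometries ωB97M-V/def2-TZVP gives -42.3 kcal/mol.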